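Student: How high is the barrier for this ring-opening carbon shift, and what does its transition state look like?

Tutor: Let us begin with what a forecaster had in hand. It saw the drawn structures, the list of bonds that change, the method and the medium. It saw no energy, no length and no bond order from the calculation.

The reactant is `CN([CH:4]=[O:6])[C:7]1([OH:8])N[C:9]1(C)C`, and the product is `CN1[C:7](=[O:8])N[C:9](C)(C)[CH:4]1[OH:6]`. In the reactant C7 and C9 share a three-membered ring with a nitrogen atom. C7 carries the hydroxyl group O8-H8 and the nitrogen atom of the formamide group, whose formyl carbon is C4 and whose oxygen is O6. C9 carries two methyl groups. In the step C9-C7 breaks and C9-C4 forms. O8-H8 breaks and O6-H8 forms. C7-O8 rises to a double bond, and C4-O6 drops to a single bond. The reacting atoms form a ring of six atoms at the transition state.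

Now the reasoning from the structures alone. The forecaster pictured a carbon migration coupled to a proton relay between the two oxygen atoms. It reasoned that opening the small ring would help the migration, and that the two methyl groups would make C9 a good migrating carbon. The forecaster judged the formyl carbon to be a competent acceptor. On the other side, it reasoned that no solvent would assist the proton, and that four bonds changing in one cyclic event would cost energy. For the geometry, the forecaster expected the new carbon-carbon bond to be partly formed, with C9 still apart from C4. The proton should lie close to midway between O8 and O6. The forecaster thought that ring opening would pull the saddle point earlier, and that bond building and proton movement would pull it later. It concluded that the transition state would be central.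

Then the calculation, starting with geometry. The optimised saddle point has a C9-C4 distance of 2.35 Å at the transition state. On that carbon-carbon contact, the forecast of 2.15 Å for C9-C4 came out 0.20 Å too short. The proton sits with an O6-H8 distance of 1.29 Å, beside an O8-H8 distance of 1.18 Å. The forecast of 1.25 Å for O6-H8 came out 0.04 Å too short, which counts as a hit. The vibration that carries the system over the top has a single imaginary frequency of 1258i cm-1, and O6-H8 makes up 54% of the stretching of the four forming and breaking bonds in the imaginary mode.

How far have the bonds come? A word on definitions: charges are IAO charges and bond orders are Wiberg bond orders in the IAO basis, at B3LYP-D3(BJ)/def2-SVP. In these terms C9-C7 has covered 62% of the way to its product bond order at the transition state, while C9-C4 has covered 30% of the way to its product bond order. For the proton, at the transition state, O8-H8 and O6-H8 are about equally far along. Over the set, the four forming and breaking bonds have made 44% of their change in bond order on average at the transition state. As to where the saddle point lies, the blind forecast that the transition state would be central holds: the transition state is central.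

What remains is the energy, and its convention comes with it: barriers are counted from the minimum at the reactant end of the path; unless something else is named they are given in electronic energy, in the gas phase, at ωB97M-V/def2-TZVP//B3LYP-D3(BJ)/def2-SVP. The product side is reached with a -38.0 kcal/mol reaction energy in electronic energy between the minima at the two ends of the path at ωB97M-V/def2-TZVP//B3LYP-D3(BJ)/def2-SVP in the gas phase. The climb to the saddle point is a barrier in electronic energy above the minimum at the reactant end of the path at ωB97M-V/def2-TZVP//B3LYP-D3(BJ)/def2-SVP in the gas phase that comes to 65.3 kcal/mol. For this height, the blind forecast of 38.0 kcal/mol for the barrier in electronic energy above the minimum at the reactant end of the path at ωB97M-V/def2-TZVP//B3LYP-D3(BJ)/def2-SVP in the gas phase came out 27.3 kcal/mol too low.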